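A: Start with the groups in `C[C:7]#[N+:2][C-:10](c1ccc(F)cc1)[CH:9]=[C:1](C)[CH3:5]>>C/[CH:7]=[N:2]/[C:10](c1ccc(F)cc1)=[CH:9]\[C:1](C)=[CH2:5]`. C7 bears a methyl group and is triple-bonded to N2, which has a formal positive charge. C10 has a formal negative charge and bears the fluorophenyl ring. C9 bears one hydrogen and is double-bonded to C1, and C1 bears two methyl groups. One of these is C5, which holds H5.

B: So which bonds have to change?

A: H5-C7 forms and H5-C5 breaks. In the same step, C5-C1 rises to a double bond, C1-C9 drops to a single bond, C9-C10 rises to a double bond, and N2-C7 drops to a double bond.

A: The step drawn here, read from left to right, is a [1,6] shift of hydrogen from a methyl group, cis to the dipole on the far carbon of the vinyl group, to the nitrile carbon of a C-vinyl nitrile ylide, giving a 2-azatriene.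

B: How long are the two bonds to the moving hydrogen at the saddle point, and which of them has come further?

A: By bond order is meant the Wiberg bond order in the IAO basis, by charge the IAO charge, at B3LYP-D3(BJ)/def2-SVP. The optimised transition state has 1.43 Å for H5-C7 and 1.31 Å for H5-C5 at the transition state, along with H5-C7 with a bond order of 0.40 and H5-C5 with a bond order of 0.53. H5-C5 and H5-C7 are about equally far along at the transition state. In figures, H5-C7 stands at 43% of its change in bond order at the transition state, and H5-C5 stands at 44% of its change in bond order.

B: Where does this point lie between the two ends, and does an intermediate interrupt the path?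

A: The transition state is central, and the path runs in one stage.

B: What about the carbon chain between C5 and C10?

A: At that same point the calculation has C5-C1 with a bond order of 1.25 at the transition state, C9-C10 with a bond order of 1.26 and C1-C9 with a bond order of 1.53.

B: What charge does H5 carry on its way across?

A: The calculation has a charge of 0.13 e on H5 at the reactant end of the path and a charge of 0.13 e on H5 at the transition state.

B: How high is the barrier, then?

A: What follows is free energy (low modes after Grimme, 1 atm) at ωB97M-V/def2-TZVP on geometries from B3LYP-D3(BJ)/def2-SVP in the gas phase, with each barrier counted from the minimum at the reactant end of the path, wherever nothing else is named. The step costs a 12.5 kcal/mol barrier at ωB97M-V/def2-TZVP//B3LYP-D3(BJ)/def2-SVP in the gas phase, in free energy (low modes after Grimme, 1 atm), above the minimum at the reactant end of the path.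

B: And where does it end?

A: The path closes with a reaction energy of -21.1 kcal/mol at ωB97M-V/def2-TZVP//B3LYP-D3(BJ)/def2-SVP in the gas phase, in free energy (low modes after Grimme, 1 atm), between the minima at the two ends of the path.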